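How high is the barrier of the step `[CH2:7]=[CH:4][O-:1].CC/[CH:5]=[CH:3]/[C:9](=O)OC>>CC[C@@H:5]([CH2:7][CH:4]=[O:1])/[CH:3]=[C:9](/[O-])OC`, and how does that number change with the kind of energy and the level of theory?

C7 is an unsubstituted methylene carbon, double-bonded to C4, and C4 carries O1 with the formal negative charge. In the other molecule, C5 bears an ethyl group and a hydrogen and is double-bonded to C3. C3 is bonded to C9, the carbonyl carbon of a methyl ester group. One new bond forms, C7-C5. C7-C4 drops to a single bond and C4-O1 rises to a double bond, which leaves an aldehyde at that end. C5-C3 drops to a single bond and C3-C9 rises to a double bond, while the bond from C9 to its carbonyl oxygen drops to a single bond, and the formal negative charge ends on that oxygen. The step drawn here, read from left to right, is a Michael addition of an enolate or phenolate through carbon.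

The forecaster reasoned that this bare enolate would stay reactive in the continuum. It thought that a single oxygen would offer little stabilisation of the charge. The forecaster argued that the ethyl group on C5 would raise the barrier somewhat. A desolvation cost for the small anion should add to it as well. For the energy of reaction, the forecaster reasoned that turning a pi bond into a sigma bond would be strongly favoured. It reasoned that the alkoxy oxygen would make an ester enolate a poorer home for the charge than an aldehyde enolate. It argued that this move of the charge would give back part of the gain. The step should still release energy on balance.

Here the level is ωB97M-V/def2-TZVP//B3LYP-D3(BJ)/ma-def2-SVP (with p functions on hydrogen) in a conductor-like polarizable continuum model of dimethyl sulfoxide, energies are told in electronic energy and a barrier is measured from the separated molecules, save where something else is named; the geometries were optimised in that medium too. On this footing the calculation gives a 10.9 kcal/mol barrier above the separated molecules, in electronic energy at ωB97M-V/def2-TZVP//B3LYP-D3(BJ)/ma-def2-SVP (with p functions on hydrogen) in a conductor-like polarizable continuum model of dimethyl sulfoxide. The blind forecast of 11.0 kcal/mol for the barrier in electronic energy above the separated molecules at ωB97M-V/def2-TZVP//B3LYP-D3(BJ)/ma-def2-SVP (with p functions on hydrogen) in a conductor-like polarizable continuum model of dimethyl sulfoxide proved 0.1 kcal/mol too high, which counts as a hit.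

Now the kind of energy. Zero-point energy comes next, and with it the step shows a 12.0 kcal/mol barrier above the separated molecules, in electronic energy with zero-point energy at ωB97M-V/def2-TZVP//B3LYP-D3(BJ)/ma-def2-SVP (with p functions on hydrogen) in a conductor-like polarizable continuum model of dimethyl sulfoxide. Enthalpy gives an 11.7 kcal/mol barrier above the separated molecules, in enthalpy at ωB97M-V/def2-TZVP//B3LYP-D3(BJ)/ma-def2-SVP (with p functions on hydrogen) in a conductor-like polarizable continuum model of dimethyl sulfoxide. Free energy brings a 23.0 kcal/mol barrier above the separated molecules, in free energy (harmonic, 1 atm) at ωB97M-V/def2-TZVP//B3LYP-D3(BJ)/ma-def2-SVP (with p functions on hydrogen) in a conductor-like polarizable continuum model of dimethyl sulfoxide. A different treatment of the low modes yields a 24.0 kcal/mol barrier above the separated molecules, in free energy (low modes after Grimme, 1 atm) at ωB97M-V/def2-TZVP//B3LYP-D3(BJ)/ma-def2-SVP (with p functions on hydrogen) in a conductor-like polarizable continuum model of dimethyl sulfoxide.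

The standard state is the reference pressure or concentration at which each dissolved species is taken to stand when its free energy is quoted. Moving to the molar standard state, the harmonic treatment gives a 21.1 kcal/mol barrier above the separated molecules, in free energy (harmonic, 1 M) at ωB97M-V/def2-TZVP//B3LYP-D3(BJ)/ma-def2-SVP (with p functions on hydrogen) in a conductor-like polarizable continuum model of dimethyl sulfoxide. The treatment of the low modes in that same state gives a 22.1 kcal/mol barrier above the separated molecules, in free energy (low modes after Grimme, 1 M) at ωB97M-V/def2-TZVP//B3LYP-D3(BJ)/ma-def2-SVP (with p functions on hydrogen) in a conductor-like polarizable continuum model of dimethyl sulfoxide.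

The geometries now stay as they are and the level changes. One set of structures, the saddle point and the minima on both sides as optimised at B3LYP-D3(BJ)/ma-def2-SVP (with p functions on hydrogen), gives a barrier in electronic energy above the separated molecules in a conductor-like polarizable continuum model of dimethyl sulfoxide of 6.2 kcal/mol at B3LYP-D3(BJ)/ma-def2-SVP (with p functions on hydrogen), 7.0 kcal/mol at B3LYP-D3(BJ)/def2-TZVP, 5.9 kcal/mol at PBE0-D3(BJ)/def2-TZVP and 10.9 kcal/mol at ωB97M-V/def2-TZVP.

Where does the step lead? The step shows a reaction energy of -3.9 kcal/mol between the minima at the two ends of the path, in electronic energy at B3LYP-D3(BJ)/ma-def2-SVP (with p functions on hydrogen) in a conductor-like polarizable continuum model of dimethyl sulfoxide. It has a reaction energy of -4.8 kcal/mol between the minima at the two ends of the path, in electronic energy at ωB97M-V/def2-TZVP//B3LYP-D3(BJ)/ma-def2-SVP (with p functions on hydrogen) in a conductor-like polarizable continuum model of dimethyl sulfoxide. It also has a reaction energy of -9.6 kcal/mol between the separate, relaxed molecules of the two sides, in electronic energy at ωB97M-V/def2-TZVP//B3LYP-D3(BJ)/ma-def2-SVP (with p functions on hydrogen) in a conductor-like polarizable continuum model of dimethyl sulfoxide. The blind forecast of -12.0 kcal/mol for the reaction energy in electronic energy between the separate, relaxed molecules of the two sides at ωB97M-V/def2-TZVP//B3LYP-D3(BJ)/ma-def2-SVP (with p functions on hydrogen) in a conductor-like polarizable continuum model of dimethyl sulfoxide proved 2.4 kcal/mol too low.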